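`O=[S@:3](c1cccnc1)[O:6][CH2:9][C:2]#[CH:4]`

Start with the atoms as drawn. S3 carries an oxo oxygen, a pyridine ring and O6. O6 is bonded to the methylene carbon C9, C9 is bonded to C2, and C2 is joined by a triple bond to the terminal carbon C4. As drawn, the step runs: `O=[S@:3](c1cccnc1)[O:6][CH2:9][C:2]#[CH:4]>>O=[S@@:3](c1cccnc1)([CH:4]=[C:2]=[CH2:9])=[O:6]`. As drawn, from left to right, this step is a [2,3] rearrangement of a propargyl sulfinate to an allenyl sulfone. Comparing the two sides, C4-S3 forms and C9-O6 breaks. C2-C9 gains double-bond character, O6-S3 rises to a double bond, and C4-C2 is triple on the left and double on the right. At the transition state the reacting atoms form a ring of five atoms.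

What has to be known before anyone quotes a barrier for this? How high does the saddle point stand, in which kind of energy, and counted from where? A number needs its terms: barriers are counted from the reactant at its lowest located minimum; unless something else is named they are given in electronic energy, in the gas phase, at ωB97M-V/def2-TZVP//B3LYP-D3(BJ)/def2-SVP. The calculation finds a barrier of 28.3 kcal/mol above the reactant at its lowest located minimum, in electronic energy at ωB97M-V/def2-TZVP//B3LYP-D3(BJ)/def2-SVP in the gas phase.

Is that bare electronic figure the whole answer? With zero-point energy included, the saddle point stands at a barrier of 28.0 kcal/mol above the reactant at its lowest located minimum, in electronic energy with zero-point energy at ωB97M-V/def2-TZVP//B3LYP-D3(BJ)/def2-SVP in the gas phase. The barrier, counted from the reactant at its lowest located minimum, moves by 0.3 kcal/mol, which counts as about the same, when electronic energy with zero-point energy takes the place of electronic energy at B3LYP-D3(BJ)/def2-SVP in the gas phase.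

The quantity next in line is the heat taken up at constant pressure on the way from the reactant to the saddle point. Here that quantity is a barrier of 27.2 kcal/mol above the reactant at its lowest located minimum, in enthalpy at ωB97M-V/def2-TZVP//B3LYP-D3(BJ)/def2-SVP in the gas phase. The barrier, counted from the reactant at its lowest located minimum, falls by 1.1 kcal/mol when enthalpy takes the place of electronic energy at B3LYP-D3(BJ)/def2-SVP in the gas phase.

And free energy, the number many readers take for the barrier itself? In the harmonic treatment the saddle point stands at a barrier of 30.2 kcal/mol above the reactant at its lowest located minimum, in free energy (harmonic, 1 atm) at ωB97M-V/def2-TZVP//B3LYP-D3(BJ)/def2-SVP in the gas phase. The barrier, counted from the reactant at its lowest located minimum, rises by 1.9 kcal/mol when free energy (harmonic, 1 atm) takes the place of electronic energy at B3LYP-D3(BJ)/def2-SVP in the gas phase.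

The low modes deserve their own question. Treated after Grimme, they bring a barrier of 29.3 kcal/mol above the reactant at its lowest located minimum, in free energy (low modes after Grimme, 1 atm) at ωB97M-V/def2-TZVP//B3LYP-D3(BJ)/def2-SVP in the gas phase. The barrier, counted from the reactant at its lowest located minimum, moves by 1.0 kcal/mol, which counts as about the same, when free energy (low modes after Grimme, 1 atm) takes the place of electronic energy at B3LYP-D3(BJ)/def2-SVP in the gas phase.

What of the standard state? In the harmonic treatment, the molar reference brings a barrier of 30.2 kcal/mol above the reactant at its lowest located minimum, in free energy (harmonic, 1 M) at ωB97M-V/def2-TZVP//B3LYP-D3(BJ)/def2-SVP in the gas phase. With the low modes after Grimme, the molar reference brings a barrier of 29.3 kcal/mol above the reactant at its lowest located minimum, in free energy (low modes after Grimme, 1 M) at ωB97M-V/def2-TZVP//B3LYP-D3(BJ)/def2-SVP in the gas phase.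

One question is still open: where does the count begin? The minimum at the reactant end of the path is a starting point of its own, and from it the calculation has a barrier of 28.3 kcal/mol above the minimum at the reactant end of the path, in electronic energy at ωB97M-V/def2-TZVP//B3LYP-D3(BJ)/def2-SVP in the gas phase.

Where does the step lead? The step shows a reaction energy between the minima at the two ends of the path, in electronic energy at ωB97M-V/def2-TZVP//B3LYP-D3(BJ)/def2-SVP in the gas phase that comes to -14.1 kcal/mol. The step also shows a reaction energy between the minima at the two ends of the path, in electronic energy at B3LYP-D3(BJ)/def2-SVP in the gas phase that comes to -1.6 kcal/mol.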